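I take the drawing as it stands: `C1CC1[N+:6](=[CH2:3])[O-:4].C[C:2](C)=[CH:8]C(F)F>>C[C:2]1(C)[CH2:3][N:6](C2CC2)[O:4][C@H:8]1C(F)F`. The left partner has a methylene end, C3, on N6. N6 also carries O4 and the cyclopropyl group. N6 bears the formal plus charge and O4 the formal minus charge. The right partner has a double bond between C2 and C8. C2 carries two methyl groups. C8 carries one hydrogen and the difluoromethyl group.

The step drawn here, read from left to right, is a 1,3-dipolar cycloaddition of a nitrone to an alkene.

Two bonds form: C3-C2 and O4-C8. C3-N6 drops to a single bond. C2-C8 drops to a single bond. The product ring holds five atoms: C2, C3, N6, O4 and C8. C2 ends up as a quaternary carbon.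

What would the barrier be from the structures alone? The forecaster reasoned that the methylene end should stay reactive and unhindered. It expected the two methyl groups on C2 to make the new bond there costly. The forecaster argued that building a quaternary carbon should add to the barrier of a plain alkene. The forecaster thought the difluoromethyl group would slightly worsen the orbital match. It concluded that these costs should push the barrier up. The forecaster reasoned that trading two pi bonds for two sigma bonds should make the step strongly favourable. It expected the new five-membered ring to cost little. It thought the two methyl groups in the ring would give a part of that gain back.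

Now I commit to a scale. Unless the sentence names something else, read every energy as electronic energy at ωB97M-V/def2-TZVP on geometries from B3LYP-D3(BJ)/def2-SVP in the gas phase and every barrier as measured from the separated molecules. How high is the climb? The calculation yields a barrier that comes to 14.2 kcal/mol in electronic energy above the separated molecules at ωB97M-V/def2-TZVP//B3LYP-D3(BJ)/def2-SVP in the gas phase. The blind forecast of 17.5 kcal/mol for the barrier in electronic energy above the separated molecules at ωB97M-V/def2-TZVP//B3LYP-D3(BJ)/def2-SVP in the gas phase proved 3.3 kcal/mol too high.

The same saddle point carries other numbers, and I walk through them in order. Zero-point energy is the vibrational energy that a molecule keeps even in its lowest state. With that term I write down a barrier that comes to 15.8 kcal/mol in electronic energy with zero-point energy above the separated molecules at ωB97M-V/def2-TZVP//B3LYP-D3(BJ)/def2-SVP in the gas phase. Enthalpy is my next stop, where I read a barrier that comes to 15.1 kcal/mol in enthalpy above the separated molecules at ωB97M-V/def2-TZVP//B3LYP-D3(BJ)/def2-SVP in the gas phase. Free energy comes next, and I note a barrier that comes to 29.8 kcal/mol in free energy (harmonic, 1 atm) above the separated molecules at ωB97M-V/def2-TZVP//B3LYP-D3(BJ)/def2-SVP in the gas phase. For the low modes I take a barrier that comes to 30.0 kcal/mol in free energy (low modes after Grimme, 1 atm) above the separated molecules at ωB97M-V/def2-TZVP//B3LYP-D3(BJ)/def2-SVP in the gas phase. The standard state is my last rung, with a barrier that comes to 28.1 kcal/mol in free energy (low modes after Grimme, 1 M) above the separated molecules at ωB97M-V/def2-TZVP//B3LYP-D3(BJ)/def2-SVP in the gas phase. Its harmonic partner is a barrier that comes to 27.9 kcal/mol in free energy (harmonic, 1 M) above the separated molecules at ωB97M-V/def2-TZVP//B3LYP-D3(BJ)/def2-SVP in the gas phase.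

Where does the step lead? My first answer is a reaction energy of -16.5 kcal/mol in electronic energy between the minima at the two ends of the path at B3LYP-D3(BJ)/def2-SVP in the gas phase. I set beside it a reaction energy of -22.6 kcal/mol in electronic energy between the minima at the two ends of the path at ωB97M-V/def2-TZVP//B3LYP-D3(BJ)/def2-SVP in the gas phase. I close the account with a reaction energy of -35.2 kcal/mol in electronic energy between the separate, relaxed molecules of the two sides at ωB97M-V/def2-TZVP//B3LYP-D3(BJ)/def2-SVP in the gas phase. The blind forecast of -22.0 kcal/mol for the reaction energy in electronic energy between the separate, relaxed molecules of the two sides at ωB97M-V/def2-TZVP//B3LYP-D3(BJ)/def2-SVP in the gas phase proved 13.2 kcal/mol too high.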